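What has to be made and what has to be broken? Reading the labelled reaction `C=C[CH:7]([O:3][CH:8]=C)[NH2:1]>>[H]/[N:1]=[CH:7]/C=C.C=[C:8]=[O:3].[H][H]`, three bonds break and one forms. N1-H1 breaks, C8-H8 breaks, C7-O3 breaks, and H1-H8 forms as the bond of the departing dihydrogen. What happens to the atoms left over? C7-N1 rises to a double bond, which gives the imine `[H]/N=C/C=C`, and C8-O3 rises to a double bond, which gives `C=C=O`. One molecule, `C=COC(N)C=C`, thus falls into three fragments in the same step.

How are the reacting atoms arranged where the energy peaks? Count them round: N1, H1, H8, C8, O3, C7, and back to N1. At the saddle point these atoms form a ring of six.

At which level was that saddle point located? The saddle point and the minima on both sides of it were optimised at B3LYP-D3(BJ)/def2-SVP in the gas phase. Every other level was then applied as a single point on those same structures.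

Before any energy is quoted, a sceptic asks what kind of energy it is and from where it is counted. The convention is as follows: unless something else is named, an energy here is an electronic energy at B3LYP-D3(BJ)/def2-SVP in the gas phase, and a barrier is counted from the minimum at the reactant end of the path.

How high is the climb, and how does the number depend on the level that is named with it? According to the calculation, the barrier in electronic energy above the minimum at the reactant end of the path in the gas phase, always with the saddle point and the minima on both sides as optimised at B3LYP-D3(BJ)/def2-SVP, comes to 54.6 kcal/mol at B3LYP-D3(BJ)/def2-SVP, 55.0 kcal/mol at B3LYP/def2-SVP and 64.8 kcal/mol at M06-2X/def2-TZVP.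

What does the step cost between its two ends? At the geometry's own level the calculation gives a 28.6 kcal/mol reaction energy in electronic energy between the minima at the two ends of the path at B3LYP-D3(BJ)/def2-SVP in the gas phase. The next level yields a 27.4 kcal/mol reaction energy in electronic energy between the minima at the two ends of the path at B3LYP/def2-SVP//B3LYP-D3(BJ)/def2-SVP in the gas phase. The remaining level yields a 30.9 kcal/mol reaction energy in electronic energy between the minima at the two ends of the path at M06-2X/def2-TZVP//B3LYP-D3(BJ)/def2-SVP in the gas phase.

How much does the barrier move against the geometry's own level? The calculation finds that, in electronic energy in the gas phase, the change from B3LYP-D3(BJ)/def2-SVP to B3LYP/def2-SVP//B3LYP-D3(BJ)/def2-SVP moves the barrier, counted from the minimum at the reactant end of the path, by 0.4 kcal/mol, which counts as about the same. And for the remaining level? There, in electronic energy in the gas phase, the change from B3LYP-D3(BJ)/def2-SVP to M06-2X/def2-TZVP//B3LYP-D3(BJ)/def2-SVP raises the barrier, counted from the minimum at the reactant end of the path, by 10.3 kcal/mol.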